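I start with what has to be made in `N#CC[C:9]#[N+:5][S-:7].C/[CH:1]=[N:4]/c1ccccc1>>C[C@@H:1]1[C:9](CC#N)=[N:5][S:7][N:4]1c1ccccc1`: C9-C1 and S7-N4, two new bonds. No bond breaks as drawn. C1-N4 drops to a single bond. C9-N5 is drawn triple on the left and double on the right. I read the partners next. In the chain of C9, N5 and S7, N5 carries the formal plus charge and S7 the formal minus charge. C9 bears the cyanomethyl group. C1 bears a methyl group and one hydrogen, and N4 bears the phenyl ring. The product ring has five atoms: C1, C9, N5, S7 and N4. I am satisfied with that count.

As drawn, from left to right, this step is a 1,3-dipolar cycloaddition of a nitrile sulfide to an imine. This way round is computed here as a rival to the other one; whether partners of these two kinds take it in an experiment is not said here.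

I fix the geometry now. The saddle point and the minima on both sides were optimised at B3LYP-D3(BJ)/def2-SVP, and every other level is a single point on those geometries. Two questions stay open. How high is the barrier? How far does that number differ from level to level? Barriers are counted from the separated molecules; unless something else is named they are given in electronic energy, in the gas phase, at B3LYP-D3(BJ)/def2-SVP.

I take the shifts before the barriers. I begin with the level that differs in its basis set alone. In electronic energy in the gas phase, the change from B3LYP-D3(BJ)/def2-SVP to B3LYP-D3(BJ)/6-31G(d)//B3LYP-D3(BJ)/def2-SVP moves the barrier, counted from the separated molecules, by 0.2 kcal/mol, which counts as about the same. Then I go to a level with another functional and another basis set. In electronic energy in the gas phase, the change from B3LYP-D3(BJ)/def2-SVP to PBE0-D3(BJ)/def2-TZVP//B3LYP-D3(BJ)/def2-SVP raises the barrier, counted from the separated molecules, by 2.4 kcal/mol. One level remains, again with its own functional and basis set. In electronic energy in the gas phase, the change from B3LYP-D3(BJ)/def2-SVP to M06-2X/6-311+G(d,p)//B3LYP-D3(BJ)/def2-SVP raises the barrier, counted from the separated molecules, by 6.7 kcal/mol.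

Now the barriers themselves, in the same order. I write down a barrier in electronic energy above the separated molecules at B3LYP-D3(BJ)/def2-SVP in the gas phase that comes to 6.2 kcal/mol as my starting entry. Beside it goes a barrier in electronic energy above the separated molecules at B3LYP-D3(BJ)/6-31G(d)//B3LYP-D3(BJ)/def2-SVP in the gas phase that comes to 6.4 kcal/mol. Then comes a barrier in electronic energy above the separated molecules at PBE0-D3(BJ)/def2-TZVP//B3LYP-D3(BJ)/def2-SVP in the gas phase that comes to 8.6 kcal/mol. My last entry in this column is a barrier in electronic energy above the separated molecules at M06-2X/6-311+G(d,p)//B3LYP-D3(BJ)/def2-SVP in the gas phase that comes to 12.9 kcal/mol.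

One question is left: what separates the two ends of the step, level by level? I note a reaction energy in electronic energy between the separate, relaxed molecules of the two sides at B3LYP-D3(BJ)/def2-SVP in the gas phase that comes to -32.6 kcal/mol. The next entry is a reaction energy in electronic energy between the separate, relaxed molecules of the two sides at B3LYP-D3(BJ)/6-31G(d)//B3LYP-D3(BJ)/def2-SVP in the gas phase that comes to -32.3 kcal/mol. Then I have a reaction energy in electronic energy between the separate, relaxed molecules of the two sides at PBE0-D3(BJ)/def2-TZVP//B3LYP-D3(BJ)/def2-SVP in the gas phase that comes to -40.4 kcal/mol. I close the column with a reaction energy in electronic energy between the separate, relaxed molecules of the two sides at M06-2X/6-311+G(d,p)//B3LYP-D3(BJ)/def2-SVP in the gas phase that comes to -35.7 kcal/mol.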